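`CC(=O)[C@@H:4]1[CH:2]=[CH:6][CH2:9][N:8]=[N:5]1`

On the board, an acetyl group sits on C4, and C4 carries the ring bond to N5. At the other end of the nitrogen-nitrogen double bond, C9 is a plain methylene end bonded to N8. The ring as drawn has six members. We write the step out: `CC(=O)[C@@H:4]1[CH:2]=[CH:6][CH2:9][N:8]=[N:5]1>>CC(=O)/[CH:4]=[CH:2]/[CH:6]=[CH2:9].[N:8]#[N:5]`. The step drawn here, read from left to right, is a retro-Diels-Alder loss of dinitrogen from a 3,6-dihydropyridazine to a diene. Reading the drawn structures, C4-N5 and C9-N8 break. C4-C2 rises to a double bond, C6-C9 rises to a double bond, and C2-C6 drops to a single bond. N8-N5 rises to a triple bond.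

The forecaster reasoned that the ring would fall apart in one concerted motion with six electrons moving around it. It expected a smooth path with no intermediate. The forecaster argued that the acetyl carbonyl should accept electron density from the developing pi system and should lower the barrier. The forecaster thought that the weak carbon-nitrogen bonds would keep the barrier beneath that of a stepwise diradical loss of nitrogen. The stable dinitrogen and the carbonyl-extended diene should make the whole trade strongly downhill.

The saddle point of this step has its acetyl carbonyl s-cis to the forming C4-C2 double bond. How high is it? We fix one convention on the board: unless something else is named, an energy here is an electronic energy at ωB97M-V/def2-TZVP on geometries from B3LYP-D3(BJ)/def2-SVP in the gas phase, and a barrier is counted from the reactant at its lowest located minimum. The calculation arrives at a 10.9 kcal/mol barrier in electronic energy above the reactant at its lowest located minimum at ωB97M-V/def2-TZVP//B3LYP-D3(BJ)/def2-SVP in the gas phase. The blind forecast of 21.0 kcal/mol for the barrier in electronic energy above the reactant at its lowest located minimum at ωB97M-V/def2-TZVP//B3LYP-D3(BJ)/def2-SVP in the gas phase was 10.1 kcal/mol too high.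

We take that bare number as our starting rung and go through the kinds of energy one at a time. The next rung is a 9.6 kcal/mol barrier in electronic energy with zero-point energy above the reactant at its lowest located minimum at ωB97M-V/def2-TZVP//B3LYP-D3(BJ)/def2-SVP in the gas phase. Beyond it stands a 9.7 kcal/mol barrier in enthalpy above the reactant at its lowest located minimum at ωB97M-V/def2-TZVP//B3LYP-D3(BJ)/def2-SVP in the gas phase. Then comes a 9.7 kcal/mol barrier in free energy (harmonic, 1 atm) above the reactant at its lowest located minimum at ωB97M-V/def2-TZVP//B3LYP-D3(BJ)/def2-SVP in the gas phase.

The treatment of low modes after Grimme gives each vibration an entropy between that of a harmonic oscillator and that of a free rotor, the softer the vibration the closer to the rotor, while zero-point energy and enthalpy stay harmonic. That treatment brings us to a 9.5 kcal/mol barrier in free energy (low modes after Grimme, 1 atm) above the reactant at its lowest located minimum at ωB97M-V/def2-TZVP//B3LYP-D3(BJ)/def2-SVP in the gas phase.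

The last change on this ladder is the standard state. Here we write a 9.7 kcal/mol barrier in free energy (harmonic, 1 M) above the reactant at its lowest located minimum at ωB97M-V/def2-TZVP//B3LYP-D3(BJ)/def2-SVP in the gas phase. Beside it stands a 9.5 kcal/mol barrier in free energy (low modes after Grimme, 1 M) above the reactant at its lowest located minimum at ωB97M-V/def2-TZVP//B3LYP-D3(BJ)/def2-SVP in the gas phase.

The minimum at the reactant end of the path is a starting point of its own. For that start we note a 10.9 kcal/mol barrier in electronic energy above the minimum at the reactant end of the path at ωB97M-V/def2-TZVP//B3LYP-D3(BJ)/def2-SVP in the gas phase.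

Now to where the step leads, the diene `C=C/C=C/C(C)=O` and dinitrogen `N#N`. We begin with a reaction energy in electronic energy between the minima at the two ends of the path at B3LYP-D3(BJ)/def2-SVP in the gas phase that comes to -35.3 kcal/mol. Then comes a reaction energy in electronic energy between the minima at the two ends of the path at ωB97M-V/def2-TZVP//B3LYP-D3(BJ)/def2-SVP in the gas phase that comes to -38.0 kcal/mol. The last entry on the board is a reaction energy in electronic energy between the separate, relaxed molecules of the two sides at ωB97M-V/def2-TZVP//B3LYP-D3(BJ)/def2-SVP in the gas phase that comes to -39.8 kcal/mol. The blind forecast of -40.0 kcal/mol for the reaction energy in electronic energy between the separate, relaxed molecules of the two sides at ωB97M-V/def2-TZVP//B3LYP-D3(BJ)/def2-SVP in the gas phase was 0.2 kcal/mol too low, which counts as a hit.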